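The groups next to the metal come first, and the step as drawn puts them in view: `C=CC[C@@H]1[C@@H]2[C@H](C[C@H]1O)C[C:4](=[O:6])[C@H]2CC=C.[IrH+:1]1<-2<-3<-4<-5(<-[c]6([c]2(C)[c]3([c]4([c-]65C)C)C)C)<-[NH2:5]CC[N:7]1S(C)(=O)=O>>C=CC[C@@H]1[C@@H]2[C@H](C[C@H]1O)C[C@H:4]([OH:6])[C@H]2CC=C.[Ir+:1]1<-2<-3<-4<-5([NH:5]CC[N:7]1S(C)(=O)=O)<-[c-]1(C)[c]5([c]4([c]3(C)[c]21C)C)C`

The ligands of Ir1 at the start include pentamethylcyclopentadienyl and a mesylated ethylenediamine. The source of both geometries and energies is OrbMol v2 (a neural network potential). An arrow in the drawing shows a ligand atom that lends electrons to the metal, and neighbouring carbons with arrows are held side-on as one unit. The whole is neutral, as the charges drawn on the metal and on its ring cancel. Reading the drawing further, Ir1 also holds H1 and is bonded to both nitrogens of the chain, N5 and N7; N5 carries H5, while N7 bears the sulfonyl group. The partner is a ketone, with C4 bonded to O6, built into a fused bicycle of carbon rings that carries a hydroxyl group and two allyl groups. The step is the reduction of a carbonyl group by an iridium hydride and the amine bound beside it. In the drawing C4-H1 and O6-H5 form, and Ir1-H1 and N5-H5 break. The two drawn molecules lie together as one complex at the start and at the end.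

The drawing leaves several questions open. Does H1 reach C4 before H5 reaches O6, or do they travel as a pair? How far does the bond between C4 and O6 stretch along the way? What happens to the grip of Ir1 on its nitrogens? How much energy does the passage cost, and where does the end lie against the start?

In the first minimum Ir1-H1 is 1.59 Å, at the saddle point 1.88 Å, and N5-H5 moves from 1.02 Å in the first minimum to 1.14 Å at the transition state. The angle Ir1-H1-C4 measures 152° at the saddle. On the first question, the hydride still bridges metal and carbon at the saddle point, nearer to carbon, while the proton is on the move. The saddle-point length of O6-H5 is left out, as the method fixes it less well. The journey then finishes: C4-H1 passes from 1.23 Å at the saddle to 1.10 Å in the second minimum, and O6-H5 is 0.98 Å in the second minimum. The second question has this answer: O6-C4 is 1.21 Å in the first minimum, 1.33 Å in the transition state and 1.42 Å in the second minimum. For the grip of the metal, Ir1-N5 reads 2.10 Å at the saddle point, against 2.14 Å in the first minimum and 1.98 Å in the second minimum, and in the first minimum Ir1-N7 is 2.14 Å, at the transition state 2.08 Å, in the second minimum 2.01 Å.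

The energies remain. OrbMol v2 aims to copy ωB97M-V/def2-TZVPD, and a small network trained at that level on similar steps corrected the electronic energies. Zero-point energy is not part of the electronic energies, and a hydrogen moves in this step. The measure is gas-phase electronic energy, from the starting form. The passage costs a 14.8 kcal/mol barrier. The barrier counts from a single arrangement and conformer of the partners, and a lower one is not ruled out. End minus start comes to 0.6 kcal/mol, and the two count as level. Just this one step of the cycle was computed.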